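Which bonds change in the step `CC(=O)[NH:1]/[CH:2]=[C:8](/C)C#N>>CC(=O)[N@H+:1]1[CH-:2][C@@:8]1(C)C#N`, and what does its barrier come to? The ring in which the bonds change at the saddle point has three atoms: N1, C2 and C8. A carbon-nitrogen bond forms and a carbon-carbon double bond becomes a single bond: this step and the other members of its class, steps that start from one molecule, taken from a public data set and computed anew, share this pattern of bonds. The class takes in which changing bonds share an atom and leaves out all else in a structure; in size the members go up to 10 non-hydrogen atoms. The reactant is a neutral open-chain molecule with one carbon-carbon double bond, the one between C2 and C8. N1 is a nitrogen that carries one hydrogen and an acetyl group and is joined to C2. C2 carries one hydrogen beside its bonds to N1 and C8. C8 carries a methyl group and a cyano group. In the reactant, N1 and C8 are two bonds apart, with C2 between them. The new bond N1-C8 forms across that gap, and C8-C2 drops to a single bond. What is new in the product is a three-membered ring of one nitrogen and two carbons. N1 now has four bonds, to its hydrogen, the acetyl carbon, C2 and C8, and it is drawn with a formal positive charge. C2 keeps its one hydrogen and is drawn with a formal negative charge. C8 now has four single bonds, to N1, C2, the methyl group and the cyano group. N1 and C8 are both drawn as stereocentres, and the two formal charges leave the product neutral overall. Measured from the minimum at the reactant end of the path, the two barriers share one level, B3LYP-D3(BJ)/def2-SVP, which also gave geometries and harmonic frequencies; the gas counts as ideal, 1 atm, 298.15 K; in this class one molecule passes through the saddle point. A Gibbs free energy of activation adds to the electronic barrier the changes in zero-point energy, thermal enthalpy and, times minus the temperature, entropy. In electronic energy the barrier is 91.0 kcal/mol, in free energy 88.4 kcal/mol: this step's correction comes to -2.6 kcal/mol. 77 steps counted for the class: a median correction of -1.3 kcal/mol, four in five between -2.6 kcal/mol and 0.0 kcal/mol; this step's correction lies at the lower end of that range. With 1.3 kcal/mol taken off, the electronic barrier met the barrier in free energy within 1.3 kcal/mol in at least four of five counted steps; the same serves for a further step of the class. What the median correction gives here, 89.7 kcal/mol, misses the computed 88.4 kcal/mol by 1.3 kcal/mol: inside the margin.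

How often such an estimate holds was counted on some computed cases of the class; for further cases it may hold less often.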